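Notes to self, ring first: at the saddle point of `COc1ccc([C:7]#[N+:8][N-:3]C)cc1.CO[C:6]#[CH:4]>>COc1ccc(-[c:7]2[n:8][n:3](C)[c:6](OC)[cH:4]2)cc1` the reacting atoms C7, N8, N3, C6 and C4 form a ring of five atoms. As drawn, from left to right, this step is a 1,3-dipolar cycloaddition of a nitrile imine to an alkyne.

Reading the structures. In `C[N-:3][N+:8]#[C:7]c1ccc(OC)cc1`, C7 carries the methoxyphenyl ring and is triple-bonded to N8. N8 has the formal plus charge, and N3 has the formal minus charge and the methyl group. In `[CH:4]#[C:6]OC`, C6 carries the methoxy group and C4 carries the hydrogen, with a triple bond between them. Two bonds form: C7-C4 and N3-C6. As drawn, `COc1ccc(-[c:7]2[cH:4][c:6](OC)[n:3](C)[n:8]2)cc1` has a ring of five atoms, with the methoxyphenyl ring on C7, the methyl group on N3 and the methoxy group on C6.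

The saddle point and the minima on both sides were optimised at B3LYP-D3(BJ)/def2-SVP. Every other level here is a single point on those geometries. Open questions for later me: how high is the barrier at the geometry's own level, what does each other level give, and what is the reaction energy at each? What does the dispersion term do to the barrier?

Convention for all that comes next: barriers are counted from the complex of the two partners; unless something else is named they are given in electronic energy, in the gas phase, at B3LYP-D3(BJ)/def2-SVP. Start with the geometry's own level, where the calculation has a barrier in electronic energy above the complex of the two partners at B3LYP-D3(BJ)/def2-SVP in the gas phase that comes to 9.6 kcal/mol. Now the single points, one functional after another, one basis set after another. The first of them has a barrier in electronic energy above the complex of the two partners at B3LYP/6-31G(d)//B3LYP-D3(BJ)/def2-SVP in the gas phase that comes to 10.5 kcal/mol. Next in line stands a barrier in electronic energy above the complex of the two partners at B3LYP/def2-SVP//B3LYP-D3(BJ)/def2-SVP in the gas phase that comes to 11.8 kcal/mol. Moving on to the second functional, the computed value is a barrier in electronic energy above the complex of the two partners at PBE0-D3(BJ)/def2-SVP//B3LYP-D3(BJ)/def2-SVP in the gas phase that comes to 9.1 kcal/mol. With the second basis set for that name comes a barrier in electronic energy above the complex of the two partners at PBE0-D3(BJ)/def2-TZVP//B3LYP-D3(BJ)/def2-SVP in the gas phase that comes to 9.9 kcal/mol. The third functional closes the row with a barrier in electronic energy above the complex of the two partners at ωB97M-V/def2-TZVP//B3LYP-D3(BJ)/def2-SVP in the gas phase that comes to 11.8 kcal/mol.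

Now the reaction energies, in the same order. The geometry's own level has a -113.1 kcal/mol reaction energy in electronic energy between the minima at the two ends of the path at B3LYP-D3(BJ)/def2-SVP in the gas phase. The next two entries are a -110.8 kcal/mol reaction energy in electronic energy between the minima at the two ends of the path at B3LYP/6-31G(d)//B3LYP-D3(BJ)/def2-SVP in the gas phase and a -110.6 kcal/mol reaction energy in electronic energy between the minima at the two ends of the path at B3LYP/def2-SVP//B3LYP-D3(BJ)/def2-SVP in the gas phase. After those stand a -124.5 kcal/mol reaction energy in electronic energy between the minima at the two ends of the path at PBE0-D3(BJ)/def2-SVP//B3LYP-D3(BJ)/def2-SVP in the gas phase and a -118.6 kcal/mol reaction energy in electronic energy between the minima at the two ends of the path at PBE0-D3(BJ)/def2-TZVP//B3LYP-D3(BJ)/def2-SVP in the gas phase. The row ends with a -117.3 kcal/mol reaction energy in electronic energy between the minima at the two ends of the path at ωB97M-V/def2-TZVP//B3LYP-D3(BJ)/def2-SVP in the gas phase.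

Back to the saddle point, and to how far each barrier lies from the one at the geometry's own level. In electronic energy in the gas phase, the change from B3LYP-D3(BJ)/def2-SVP to B3LYP/6-31G(d)//B3LYP-D3(BJ)/def2-SVP moves the barrier, counted from the complex of the two partners, by 0.9 kcal/mol, which counts as about the same. Then the second functional, with its two basis sets in turn. In electronic energy in the gas phase, the change from B3LYP-D3(BJ)/def2-SVP to PBE0-D3(BJ)/def2-SVP//B3LYP-D3(BJ)/def2-SVP moves the barrier, counted from the complex of the two partners, by 0.5 kcal/mol, which counts as about the same. In electronic energy in the gas phase, the change from B3LYP-D3(BJ)/def2-SVP to PBE0-D3(BJ)/def2-TZVP//B3LYP-D3(BJ)/def2-SVP moves the barrier, counted from the complex of the two partners, by 0.3 kcal/mol, which counts as about the same. Then the third functional. In electronic energy in the gas phase, the change from B3LYP-D3(BJ)/def2-SVP to ωB97M-V/def2-TZVP//B3LYP-D3(BJ)/def2-SVP raises the barrier, counted from the complex of the two partners, by 2.2 kcal/mol.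

Remaining question: the dispersion term by itself. Here at B3LYP-D3(BJ)/def2-SVP, in electronic energy, the D3(BJ) dispersion term lowers the barrier, counted from the complex of the two partners, by 2.2 kcal/mol.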